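`O=[C:2]1[O:5][CH2:7][C@H:1]1c1ccncc1`

Look at the four-membered ring as drawn. C1 carries the pyridine ring and sits next to the carbonyl carbon C2. C2 is also bonded to the ring oxygen O5, O5 is bonded to the methylene carbon C7, and C7 is bonded back to C1. Here is the step: `O=[C:2]1[O:5][CH2:7][C@H:1]1c1ccncc1>>O=[C:2]=[O:5].c1cc([CH:1]=[CH2:7])ccn1`. As drawn, from left to right, this step is a loss of carbon dioxide from a beta-lactone ([2+2] cycloreversion to an alkene).

Which bonds must go? Compare the two sides and you see that C1-C2 breaks and C7-O5 breaks. C2 and O5 stay joined in carbon dioxide, and O5-C2 rises to a double bond. C1 and C7 stay joined as well, on the side chain of the pyridine ring, and C1-C7 rises to a double bond.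

What should you expect from these structures alone? The forecaster pictured a single stage with one transition state and no intermediate. The forecaster thought that the pyridine ring on C1 could stabilize developing charge or radical character at that carbon. It reasoned that C1-C2 would be weaker than C7-O5 and that C7 would have no group to stabilize charge. The forecaster expected C1-C2 to stretch first, and it expected C7-O5 to break subsequently. The forecaster reasoned that products much lower in energy than the reactant should place the transition state early. The forecaster expected the group on C1 to ease the barrier somewhat.

Now you need the conventions for the numbers: barriers are counted from the minimum at the reactant end of the path; unless something else is named they are given in electronic energy, in the gas phase, at B3LYP-D3(BJ)/def2-SVP. The bond orders are of Wiberg's kind, in the IAO basis.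

Look at C1-C2 and C7-O5 on the climb: at 23% of the stretch of the path in which the bonds change the electronic energy at B3LYP-D3(BJ)/def2-SVP in the gas phase is 22.0 kcal/mol above the minimum at the reactant end of the path, with C1-C2 at 1.67 Å (bond order 0.78), C7-O5 at 1.80 Å (0.74).

Where does the transition state lie? The transition state comes at 55% of the stretch of the path in which the bonds change. The blind forecast that the transition state would be early does not hold: judged by how far the bond changes have come, the transition state is central.

How high is it? The calculation gives a barrier of 37.9 kcal/mol in electronic energy above the minimum at the reactant end of the path at B3LYP-D3(BJ)/def2-SVP in the gas phase. Beside it stands a barrier of 42.1 kcal/mol in electronic energy above the minimum at the reactant end of the path at ωB97M-V/def2-TZVP//B3LYP-D3(BJ)/def2-SVP in the gas phase. As to the height, the blind forecast of 38.0 kcal/mol for the barrier in electronic energy above the minimum at the reactant end of the path at B3LYP-D3(BJ)/def2-SVP in the gas phase came out 0.1 kcal/mol too high, which counts as a hit.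

At what point on the path does each breaking bond reach its midpoint? C1-C2 is half changed at 54% of the stretch of the path in which the bonds change, and C7-O5 is half changed at 46% of that stretch. The blind forecast that C1-C2 would change before C7-O5 along the path has the numbers leaning against it: they put C7-O5 ahead, though not by enough on every measure for a firm call. The forecast that the path would run in one stage holds: the path runs in one stage.

Now turn to C1-C2 and C7-O5 once more, on the far side of the transition state: at 73% of the stretch of the path in which the bonds change the electronic energy at B3LYP-D3(BJ)/def2-SVP in the gas phase is 30.8 kcal/mol above the minimum at the reactant end of the path, with C1-C2 at 2.04 Å (bond order 0.21), C7-O5 at 2.09 Å (0.10). At 73% of that stretch the path is not yet at its end: the energy there lies 49.9 kcal/mol above the minimum at the product end of the path. For the whole step the calculation finds a reaction energy in electronic energy between the minima at the two ends of the path at B3LYP-D3(BJ)/def2-SVP in the gas phase that comes to -19.1 kcal/mol.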